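How high is the barrier of this step, and what do I allow for on the next step of its kind?

Start with the groups on the reacting atoms, as they stand in the drawing: `COC(OC)[C:3]#[N+:6][S-:1].FC(F)(F)[C:4]#[CH:7]>>COC(OC)[c:3]1[n:6][s:1][c:4](C(F)(F)F)[cH:7]1`. The step drawn here, read from left to right, is a 1,3-dipolar cycloaddition of a nitrile sulfide to an alkyne.

The left-hand molecule is `COC([C:3]#[N+:6][S-:1])OC`. Its C3 carries a dimethoxymethyl group: one carbon bearing two methoxy groups and a hydrogen. C3 is triply bonded to N6, which bears a formal positive charge, and N6 is bonded to S1, which bears a formal negative charge and nothing further. The reacting chain therefore runs C3, N6, S1, with the substituent at its carbon end.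

The partner is `[CH:7]#[C:4]C(F)(F)F`, where the triple bond joins C4 and C7. C4 carries the trifluoromethyl group, three fluorines on one carbon, and C7 carries a hydrogen. The two ends of this triple bond differ, so two pairings of ends can be drawn. The step as drawn joins C3 to C7 and S1 to C4: the hydrogen-bearing end of the alkyne meets the carbon end of the chain, and the end with the trifluoromethyl group meets the sulfur.

Two bonds form, C3-C7 and S1-C4. The triple bonds C3-N6 and C7-C4 each become a bond of the new ring. The product, `COC(OC)[c:3]1[cH:7][c:4](C(F)(F)F)[s:1][n:6]1`, holds a five-membered ring of C3, N6, S1, C4 and C7, with no formal charge on N6 or S1. The dimethoxymethyl group stays on C3, the trifluoromethyl group on C4 and the hydrogen on C7.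

The geometries come from B3LYP-D3(BJ)/def2-SVP; the barriers, electronic energies in the gas phase, count from the complex of the two partners. The barriers here count from the complex to which the two molecules first bind: at B3LYP-D3(BJ)/def2-SVP it lies 7.5 kcal/mol below them, and from them the barrier would read -0.1 kcal/mol, a negative number. One caution: in a basis of this size each partner borrows the other's basis functions once the two are close, which lowers the complex and the transition state by a few kcal/mol against the separated molecules (basis-set superposition). This step's barrier is 7.4 kcal/mol at B3LYP-D3(BJ)/def2-SVP and 9.2 kcal/mol at ωB97M-V/def2-TZVP: it moves by +1.8 kcal/mol. The class's own record, 363 steps computed alike: a median move of +2.1 kcal/mol, eight of ten from +0.8 kcal/mol to +3.1 kcal/mol: this step lies inside that span. The barrier at B3LYP-D3(BJ)/def2-SVP with the class's median added came within 1.3 kcal/mol of the barrier at ωB97M-V/def2-TZVP in eight of ten or more of these steps: allow for as much on a next step of the class. This step's own sum, 9.5 kcal/mol, misses its barrier at ωB97M-V/def2-TZVP by 0.3 kcal/mol: within the allowance; without the median added the miss is 1.8 kcal/mol; this step is itself among the 363 steps counted.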